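`[CH:9]#[N+:6][CH2-:8].C[C:3]#[C:4]c1ccoc1`

C9-C4 and C8-C3 are the bonds to be made in `[CH:9]#[N+:6][CH2-:8].C[C:3]#[C:4]c1ccoc1>>C[C:3]1=[C:4](c2ccoc2)[CH:9]=[N:6][CH2:8]1`, and each of them joins one partner to the other.

The step drawn here, read from left to right, is a 1,3-dipolar cycloaddition of a nitrile ylide to an alkyne.

What has to give way for these two new bonds? No bond is drawn as broken outright: every bond of the two reactants is still there on the right-hand side. C4-C3 is drawn triple in the alkyne and double in the product. The carbon-nitrogen triple bond of the ylide is likewise drawn double in the product.

What is each molecule? The nitrile ylide `[CH:9]#[N+:6][CH2-:8]` is a chain of three heavy atoms, C9, N6 and C8. N6 stands in the middle and carries the formal positive charge, and C8 carries the formal negative charge. The alkyne `C[C:3]#[C:4]c1ccoc1` holds its triple bond between C3 and C4.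

What sits at the reacting atoms? On the ylide there are only hydrogens: one on C9, two on C8, which is a methylene end. The alkyne has two different ends. C3 bears a methyl group. C4 bears a furan ring, attached through the ring carbon next but one to the ring oxygen. The furan ring takes no part in the drawn bond changes.

Which end goes to which? The labels settle that. The methylene end C8 is joined to C3, the carbon with the methyl group. C9, the carbon with the single hydrogen, is joined to C4, the carbon with the furan ring.

What comes out? The product `C[C:3]1=[C:4](c2ccoc2)[CH:9]=[N:6][CH2:8]1` holds a five-membered ring of four carbons and one nitrogen. Going round it from the nitrogen, the atoms run N6, C8, C3, C4, C9 and back to N6. The double bonds of this ring lie between C3 and C4 and between C9 and N6. C8 remains a methylene group, now a ring member between N6 and C3. The methyl group stays on C3 and the furan ring on C4, and the product is drawn with formal charges on none of its atoms.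

How far a bond has come means the share that it has made of its change in Wiberg bond order between the path's two ends; energies are electronic, at B3LYP-D3(BJ)/def2-SVP, in the gas phase, counted from the complex of the two partners.

This step's barrier is 14.8 kcal/mol and its reaction energy -85.2 kcal/mol.

At the saddle point C9-C4 measures 2.48 Å (bond order 0.20) and C8-C3 measures 2.43 Å (bond order 0.22).

There the two forming bonds have come 20% of their way on the mean; in its class, 207 steps computed alike, the median is 19% and eight of ten lie between 16% and 20%: this step lies at the upper edge of that span, within a point of its end.

Of these steps the half with a reaction energy of -86.8 kcal/mol or under has its saddle points at a median of 18%, the other half at 19%: within a point of each other: in this class the two halves do not part; this step is of the less downhill half.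

Beside two other classes computed alike, from the most downhill on, each with its median reaction energy and the median of how far the bonds have come at its saddle points: this step's class, 207 steps: -86.8 kcal/mol, 19%; a 1,3-dipolar cycloaddition of a nitrile sulfide to a carbonyl group, 66 steps: -23.5 kcal/mol, 32%; a 1,5-shift of a silyl group between the two oxygens of a silyl enol ether of a 1,3-dicarbonyl compound, 49 steps: +0.7 kcal/mol, 50%.

Eight of ten or more of the steps of this step's class keep within 3 points of its median; allow for as much on a next step of the class. At the more reliable ωB97M-V/def2-TZVP the median reaction energy for the 1,3-dipolar cycloaddition of a nitrile sulfide to a carbonyl group would be about -36 kcal/mol in place of -23.5 kcal/mol.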